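`[CuH:4]<-1(<-[C:3]2N(CCN2c2c(C)cc(C)cc2C)c2c(cc(C)cc2C)C)<-[CH:2]([C@@H](n2cncc2)c2ccc(-c3ccc(F)cc3)cc2)=[CH2:1]1`

The organic partner you asked about is a terminal alkene, C2-C1, held on Cu4 through its carbons, and C2 carries a stereocentre bearing an imidazole ring, joined through nitrogen, and a fluorobiphenyl group. You wanted to know what the copper hydride does with this alkene, and here is the step: `[CuH:4]<-1(<-[C:3]2N(CCN2c2c(C)cc(C)cc2C)c2c(cc(C)cc2C)C)<-[CH:2]([C@@H](n2cncc2)c2ccc(-c3ccc(F)cc3)cc2)=[CH2:1]1>>[Cu:4]([C@H:2]([CH3:1])[C@@H](n1cncc1)c1ccc(cc1)-c1ccc(F)cc1)<-[C:3]1N(c2c(C)cc(cc2C)C)CCN1c1c(C)cc(cc1C)C`

An arrow marks a ligand atom that lends electrons to the metal, and arrows from neighbouring carbons stand for one side-on hold. The step is an insertion of an alkene into a copper-hydrogen bond that leaves copper on the inner carbon. At the start Cu4 bears a dimesityl imidazolidinylidene carbene, and C3, the carbon bonded to Cu4, sits between the ring nitrogens of that ligand, while H4 sits on the same metal. The source of both energies and geometries is a neural network potential, OrbMol v2; OrbMol v2 approximates ωB97M-V/def2-TZVPD; a small network taught at this level on similar steps corrected energies and geometries alike.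

Which carbon takes H4, and which one keeps the metal? In the drawing C1-H4 forms while Cu4-H4 and Cu4-C1 break. In the drawing of the end, Cu4 stays bonded to C2, and C1 has become a methyl group holding the former H4. The imidazole ring, the fluorobiphenyl group and the stereocentre come through the step as they went in. Can the addition run the opposite way round? The direction of addition was set by the drawing and not found by the calculation, and the direction with Cu4 on C1 is not told here. Does the hydride go to this alkene before anything else in the molecule? Whether the hydride would take another group of the molecule first was not examined. Which spin state applies? The complex was taken as a singlet throughout. Does this walk cover the whole cycle? This is a single step of the cycle, from a complex treated as already formed.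

Now take the points in order, the metal side before the alkene. In the first minimum Cu4-H4 is 1.56 Å, at the transition state 1.60 Å. Cu4-C1 passes from 2.01 Å in the first minimum to 2.02 Å at the saddle point. Turn next to the alkene itself. In the first minimum C2-C1 is 1.38 Å, at the transition state 1.44 Å. How far has the forming bond come? C1-H4 measures 1.62 Å at the saddle. And what of the carbene on the metal? At the saddle point Cu4-C3 comes to 1.91 Å. What about the second minimum? Bond lengths at the end are left out, as too few were checked.

That leaves the energies. Barriers count from the first minimum, in gas-phase electronic energy. The step has to cross a 10.9 kcal/mol barrier. The barrier belongs to one starting conformer. From the top, the path runs on to the copper alkyl of the second minimum. The end lies 23.5 kcal/mol below the start. Electronic energies include no zero-point energy, while a hydrogen moves in this step.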